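In `C[C:7]#[N+:4][C-:9](c1ccoc1)[CH:3]=[C:10](C)[CH3:6]>>C/[CH:7]=[N:4]/[C:9](c1ccoc1)=[CH:3]\[C:10](C)=[CH2:6]` the nitrile carbon C7 carries a methyl group and is bonded to the positively charged nitrogen N4. N4 is bonded in turn to C9, which bears the formal negative charge, the furan ring and C3. C3 is doubly bonded to C10, and C10 carries two methyl groups, one of which, C6, holds H6. As drawn, from left to right, this step is a [1,6] shift of hydrogen from a methyl group, cis to the dipole on the far carbon of the vinyl group, to the nitrile carbon of a C-vinyl nitrile ylide, giving a 2-azatriene. The drawn structures call for one bond formed and one broken: H6-C7 forms and H6-C6 breaks. In the chain between the two ends, C6-C10 rises to a double bond, C10-C3 drops to a single bond, C3-C9 rises to a double bond and N4-C7 drops from a triple to a double bond. How long are the two bonds to H6 at the transition state? Has one of them come further than the other? Where between reactant and product does this point lie, and how high is it?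

For H6 the path starts at an H6-C6 distance of 1.11 Å at the reactant end of the path and ends at an H6-C7 distance of 1.11 Å at the product end of the path. The optimised saddle point has 1.44 Å for H6-C7 and 1.31 Å for H6-C6 at the transition state. By bond order is meant the Wiberg bond order in the IAO basis, by charge the IAO charge, at B3LYP-D3(BJ)/def2-SVP. On this measure, H6-C7 has covered 42% of the way to its product bond order at the transition state, and H6-C6 has covered 43% of the way to its product bond order. At the transition state, H6-C6 and H6-C7 are about equally far along. Along the chain, the saddle point has a bond order of 1.24 for C6-C10 at the transition state, a bond order of 1.53 for C10-C3 and a bond order of 1.26 for C3-C9. How much charge does the migrating hydrogen carry on its way? The calculation has H6 with a charge of 0.13 e at the reactant end of the path and H6 with a charge of 0.13 e at the transition state. How do the two bonds to H6 share the motion across the saddle point? This structure has a single imaginary frequency of 1100i cm-1, and of the stretching of the two forming and breaking bonds in the imaginary mode, H6-C7 makes up 52%. This is a central transition state, and the path has a single stage.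

That leaves the energies. Unless the sentence names something else, read every energy as free energy (harmonic, 1 M) at ωB97M-V/def2-TZVP on geometries from B3LYP-D3(BJ)/def2-SVP in the gas phase and every barrier as measured from the minimum at the reactant end of the path. The calculation assigns the step a 13.3 kcal/mol barrier in free energy (harmonic, 1 M) above the minimum at the reactant end of the path at ωB97M-V/def2-TZVP//B3LYP-D3(BJ)/def2-SVP in the gas phase. In the computed profile, the step ends with a reaction energy of -22.4 kcal/mol in free energy (harmonic, 1 M) between the minima at the two ends of the path at ωB97M-V/def2-TZVP//B3LYP-D3(BJ)/def2-SVP in the gas phase.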